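`Fc1ccccc1[C:1]#[N+:3][S-:7].C[C:8]#[C:5]CO`

The bonds we have to make are C1-C8 and S7-C5, and the reaction on the board is `Fc1ccccc1[C:1]#[N+:3][S-:7].C[C:8]#[C:5]CO>>C[c:8]1[c:1](-c2ccccc2F)[n:3][s:7][c:5]1CO`. The drawing marks no bond as broken: C1 stays joined to N3, and C8 stays joined to C5. In the left-hand molecule, N3 carries the formal positive charge and S7 the formal negative charge, and C1 bears the fluorophenyl group. On the alkyne, C8 bears the methyl group and C5 bears the hydroxymethyl group. The new ring has five atoms.

As drawn, from left to right, this step is a 1,3-dipolar cycloaddition of a nitrile sulfide to an alkyne.

So our questions are plain. How high is the saddle point that lies between the separated molecules and the product? And when we speak of the barrier, which number do we mean, given that one saddle point can be quoted in several ways?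

We fix our terms before we write any energy: the level is ωB97M-V/def2-TZVP//B3LYP-D3(BJ)/def2-SVP in the gas phase and the energies are given in electronic energy, unless something else is named; a barrier is counted from the separated molecules. The calculation puts the step at an 11.9 kcal/mol barrier in electronic energy above the separated molecules at ωB97M-V/def2-TZVP//B3LYP-D3(BJ)/def2-SVP in the gas phase.

Now we walk along the kinds of energy, one at a time, and keep the saddle point where it is. With zero-point energy included, the board carries a 12.8 kcal/mol barrier in electronic energy with zero-point energy above the separated molecules at ωB97M-V/def2-TZVP//B3LYP-D3(BJ)/def2-SVP in the gas phase. Enthalpy comes next, with a 12.4 kcal/mol barrier in enthalpy above the separated molecules at ωB97M-V/def2-TZVP//B3LYP-D3(BJ)/def2-SVP in the gas phase. Moving to free energy, we write a 26.7 kcal/mol barrier in free energy (harmonic, 1 atm) above the separated molecules at ωB97M-V/def2-TZVP//B3LYP-D3(BJ)/def2-SVP in the gas phase. A different treatment of the low modes brings us to a 26.9 kcal/mol barrier in free energy (low modes after Grimme, 1 atm) above the separated molecules at ωB97M-V/def2-TZVP//B3LYP-D3(BJ)/def2-SVP in the gas phase.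

There is one more choice to make. The standard state of a free energy is the reference concentration of every species, for dissolved species a fixed amount per volume, to which that free energy is referred. On the molar footing we arrive at a 25.0 kcal/mol barrier in free energy (low modes after Grimme, 1 M) above the separated molecules at ωB97M-V/def2-TZVP//B3LYP-D3(BJ)/def2-SVP in the gas phase. The harmonic treatment on that footing stands at a 24.8 kcal/mol barrier in free energy (harmonic, 1 M) above the separated molecules at ωB97M-V/def2-TZVP//B3LYP-D3(BJ)/def2-SVP in the gas phase.

Next we leave the geometries alone and change only the level that supplies the energy. With the saddle point and the minima on both sides kept as optimised at B3LYP-D3(BJ)/def2-SVP, the barrier in electronic energy above the separated molecules in the gas phase comes to 8.1 kcal/mol at B3LYP-D3(BJ)/def2-SVP, 17.2 kcal/mol at B3LYP/6-31G(d), 10.2 kcal/mol at PBE0-D3(BJ)/def2-TZVP, 14.7 kcal/mol at ωB97X-D/def2-TZVP and 11.9 kcal/mol at ωB97M-V/def2-TZVP. We can also read each change against the level of the geometry itself. Taking them in turn, in electronic energy in the gas phase, the change from B3LYP-D3(BJ)/def2-SVP to PBE0-D3(BJ)/def2-TZVP//B3LYP-D3(BJ)/def2-SVP raises the barrier, counted from the separated molecules, by 2.1 kcal/mol. Then, in electronic energy in the gas phase, the change from B3LYP-D3(BJ)/def2-SVP to ωB97X-D/def2-TZVP//B3LYP-D3(BJ)/def2-SVP raises the barrier, counted from the separated molecules, by 6.5 kcal/mol. Finally, in electronic energy in the gas phase, the change from B3LYP-D3(BJ)/def2-SVP to B3LYP/6-31G(d)//B3LYP-D3(BJ)/def2-SVP raises the barrier, counted from the separated molecules, by 9.1 kcal/mol.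

Continuum media come last, and here the reference point is again the geometry's own level. Going from the gas phase to a conductor-like polarizable continuum model of acetonitrile at B3LYP-D3(BJ)/def2-SVP, in electronic energy, raises the barrier, counted from the separated molecules, by 2.1 kcal/mol, and going from the gas phase to the SMD (solvation model based on density) continuum model of acetonitrile at B3LYP-D3(BJ)/def2-SVP, in electronic energy, raises the barrier, counted from the separated molecules, by 3.1 kcal/mol. Turning to the other solvent, going from the gas phase to a conductor-like polarizable continuum model of toluene at B3LYP-D3(BJ)/def2-SVP, in electronic energy, raises the barrier, counted from the separated molecules, by 1.1 kcal/mol, and going from the gas phase to the SMD (solvation model based on density) continuum model of toluene at B3LYP-D3(BJ)/def2-SVP, in electronic energy, raises the barrier, counted from the separated molecules, by 2.8 kcal/mol.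

Where does the step lead? The step has a reaction energy of -75.9 kcal/mol in electronic energy between the minima at the two ends of the path at ωB97M-V/def2-TZVP//B3LYP-D3(BJ)/def2-SVP in the gas phase. The calculation also finds a reaction energy of -66.4 kcal/mol in electronic energy between the minima at the two ends of the path at B3LYP-D3(BJ)/def2-SVP in the gas phase.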